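As drawn, a methyl group sits on one ring nitrogen of the reactant and an aryl group on its ring carbon: `C[n:5]1[n:1][n:8][c:7](-c2ccccc2-c2cccc(F)c2)[n:3]1>>C[N-:5][N+:3]#[C:7]c1ccccc1-c1cccc(F)c1.[N:1]#[N:8]`. As drawn, from left to right, this step is a loss of dinitrogen from a 2,5-disubstituted tetrazole to a nitrile imine. The reactant is a five-membered ring of four nitrogen atoms and one carbon atom, and the ring runs N5, N1, N8, C7, N3 and back to N5. The methyl group stands on N5, whose ring neighbours are N1 and N3. C7, the one ring carbon, has N8 and N3 as its ring neighbours and carries a phenyl ring. That phenyl ring bears a second aryl ring at the position ortho to its bond to C7, and the second ring bears a fluorine atom meta to the bond between the two aryl rings. N1, N8 and N3 carry no substituent: each is bonded to ring atoms alone. No bond of the two aryl rings stands among the bonds that change.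

Two ring bonds break in the reaction as drawn: C7-N8 and N5-N1. The five ring atoms then fall into two fragments. N1 and N8 remain bonded to each other and depart as dinitrogen, with N1-N8 drawn as a triple bond. N5, N3 and C7 remain in one open chain, with the methyl group at one end and the aryl group at the other. In that chain, C7-N3 is drawn as a triple bond, N3 bears a formal positive charge, and N5 bears a formal negative charge.

On geometries from B3LYP-D3(BJ)/def2-SVP throughout: electronic energies in the gas phase, with barriers from the reactant at its lowest located minimum. The barrier of this step: 41.9 kcal/mol at B3LYP-D3(BJ)/def2-SVP; 38.8 kcal/mol at B3LYP-D3(BJ)/def2-TZVP; the move, -3.1 kcal/mol. Over 171 steps of the class, computed alike, that change has a median of -3.5 kcal/mol; its middle eight tenths run from -3.8 kcal/mol to -3.1 kcal/mol: this step lies at the upper edge of that span. A next step of this class computed alike: its barrier at B3LYP-D3(BJ)/def2-SVP plus the class's median, give or take 0.4 kcal/mol, is what to expect at B3LYP-D3(BJ)/def2-TZVP: it held in eight of ten or more of these steps. This step's own sum, 38.4 kcal/mol, misses its barrier at B3LYP-D3(BJ)/def2-TZVP by 0.4 kcal/mol: within the allowance; without the median added the miss is 3.1 kcal/mol; this step is itself among the 171 steps counted.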